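Look first at what sits where. In `Br[C:4]([CH:8]=[CH2:9])=[CH2:5]` a bromine is bonded to C4, and C4 is doubly bonded to a methylene end, C5. Next to C4 stands C8, doubly bonded to the other methylene end, C9. What do C5 and C9 carry? Hydrogens alone. In `Clc1ccc(C[CH:1]=[O:2])cc1` the reacting carbon C1 is an aldehyde carbon, doubly bonded to O2, and a methylene group links C1 to a benzene ring with a chlorine on it.

Now put the two molecules side by side: `Br[C:4]([CH:8]=[CH2:9])=[CH2:5].Clc1ccc(C[CH:1]=[O:2])cc1>>Clc1ccc(C[C@@H:1]2[CH2:5][C:4](Br)=[CH:8][CH2:9][O:2]2)cc1`

The step drawn here, read from left to right, is a hetero-Diels-Alder reaction of a diene with a heterodienophile.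

What has to change? Two bonds form, C1-C5 and C9-O2, and they close a six-membered ring in the product, made up of O2, C1, C5, C4, C8 and C9. C1-O2 drops to a single bond, and so do C5-C4 and C8-C9, while C4-C8 rises to a double bond. The bromine stays on C4. At the saddle point the reacting atoms form a ring of six atoms, and the shape is exo.

Where does that saddle point come from? It was optimised, with the minima on both sides, at B3LYP-D3(BJ)/def2-SVP in the gas phase, and every other level you meet here is a single point on those geometries. That leaves two open questions for you: how high is the barrier, and how far does the number differ from level to level? Energies are given in electronic energy at B3LYP-D3(BJ)/def2-SVP in the gas phase and a barrier is counted from the separated molecules, unless something else is named.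

Take the shifts one level at a time, beginning with the two levels nearest in name to the geometry's own. For the one without the added term in its name, going from B3LYP-D3(BJ)/def2-SVP to B3LYP/6-31G(d)//B3LYP-D3(BJ)/def2-SVP, in electronic energy in the gas phase, raises the barrier, counted from the separated molecules, by 7.9 kcal/mol. For its partner, going from B3LYP-D3(BJ)/def2-SVP to B3LYP-D3(BJ)/6-31G(d)//B3LYP-D3(BJ)/def2-SVP, in electronic energy in the gas phase, lowers the barrier, counted from the separated molecules, by 1.4 kcal/mol.

What about the three remaining levels, which share one basis set? Here going from B3LYP-D3(BJ)/def2-SVP to M06-2X/def2-TZVP//B3LYP-D3(BJ)/def2-SVP, in electronic energy in the gas phase, raises the barrier, counted from the separated molecules, by 6.3 kcal/mol. For the next one, going from B3LYP-D3(BJ)/def2-SVP to ωB97M-V/def2-TZVP//B3LYP-D3(BJ)/def2-SVP, in electronic energy in the gas phase, raises the barrier, counted from the separated molecules, by 6.0 kcal/mol. And for the last of the three, going from B3LYP-D3(BJ)/def2-SVP to ωB97X-D/def2-TZVP//B3LYP-D3(BJ)/def2-SVP, in electronic energy in the gas phase, raises the barrier, counted from the separated molecules, by 6.6 kcal/mol.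

And the barriers themselves? Read them in the same order of levels: with the saddle point and the minima on both sides kept as optimised at B3LYP-D3(BJ)/def2-SVP, the barrier in electronic energy above the separated molecules in the gas phase comes to 17.1 kcal/mol at B3LYP-D3(BJ)/def2-SVP, 25.0 kcal/mol at B3LYP/6-31G(d), 15.7 kcal/mol at B3LYP-D3(BJ)/6-31G(d), 23.4 kcal/mol at M06-2X/def2-TZVP, 23.1 kcal/mol at ωB97M-V/def2-TZVP and 23.7 kcal/mol at ωB97X-D/def2-TZVP.

Now turn to the two ends of the path, and keep your eye on the sign. The geometry's own level assigns the step a reaction energy of -30.2 kcal/mol between the separate, relaxed molecules of the two sides, in electronic energy at B3LYP-D3(BJ)/def2-SVP in the gas phase. Next comes a reaction energy of -23.8 kcal/mol between the separate, relaxed molecules of the two sides, in electronic energy at B3LYP/6-31G(d)//B3LYP-D3(BJ)/def2-SVP in the gas phase. Then you have a reaction energy of -30.7 kcal/mol between the separate, relaxed molecules of the two sides, in electronic energy at B3LYP-D3(BJ)/6-31G(d)//B3LYP-D3(BJ)/def2-SVP in the gas phase. The three levels with the shared basis set give a reaction energy of -30.4 kcal/mol between the separate, relaxed molecules of the two sides, in electronic energy at M06-2X/def2-TZVP//B3LYP-D3(BJ)/def2-SVP in the gas phase, then a reaction energy of -30.2 kcal/mol between the separate, relaxed molecules of the two sides, in electronic energy at ωB97M-V/def2-TZVP//B3LYP-D3(BJ)/def2-SVP in the gas phase, and a reaction energy of -29.6 kcal/mol between the separate, relaxed molecules of the two sides, in electronic energy at ωB97X-D/def2-TZVP//B3LYP-D3(BJ)/def2-SVP in the gas phase.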